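In the reaction `CC[C:5]([CH+]/[CH:4]=[CH:6]/C(C)(C)C)=[CH2:9]>>CC[C+:5]1C=[CH:4][C@@H:6](C(C)(C)C)[CH2:9]1`, an ethyl group sits on C5 and a tert-butyl group on C6, while C9 is a methylene end and C4 carries one hydrogen. The step drawn here, read from left to right, is a 4 pi electrocyclic ring closure of a pentadienyl cation. The reactant is an open chain of five carbons, read along C9, C5, a methine carbon without a label, C4 and C6. That methine carbon lies at the centre of the chain, two bonds from each end, and it bears the positive formal charge. Two double bonds flank it as drawn, C9-C5 on one side and C4-C6 on the other, and the C4-C6 double bond is drawn trans. C5 has three carbon neighbours and no hydrogen: the ethyl group, C9 and the methine carbon. C6 has one hydrogen, the tert-butyl group and C4 as its neighbours. C9 and C6 are the two ends of the chain, and joining them closes a ring. C9-C6 forms as the one new sigma bond, and no bond breaks. C9-C5 drops to a single bond, and C4-C6 drops to a single bond. Each carbon keeps its hydrogens, and both sides carry the same atoms and one positive charge. The product contains a five-membered carbon ring, with a new double bond between C4 and the methine carbon. C6 is now a stereocentre bearing hydrogen and the tert-butyl group, C9 is a ring methylene, and C5 bears the ethyl group and the positive formal charge. On geometries from B3LYP-D3(BJ)/def2-SVP throughout: electronic energies in the gas phase, with barriers from the reactant at its lowest located minimum. Between B3LYP-D3(BJ)/def2-SVP and B3LYP-D3(BJ)/def2-TZVP this step's barrier moves by +0.3 kcal/mol: from 11.0 kcal/mol to 11.3 kcal/mol. In its class, 87 steps computed alike, the same change comes to +0.1 kcal/mol in the median and to between -0.8 kcal/mol and +0.4 kcal/mol in eight of ten: this step lies inside that span. A small median move, +0.1 kcal/mol: what counts on a next step of this class computed alike is the allowance, 0.9 kcal/mol around the barrier at B3LYP-D3(BJ)/def2-SVP with the median added: it held in eight of ten or more of these steps. This step's own sum, 11.1 kcal/mol, misses its barrier at B3LYP-D3(BJ)/def2-TZVP by 0.2 kcal/mol: within the allowance; taken as it is, the barrier at B3LYP-D3(BJ)/def2-SVP misses that at B3LYP-D3(BJ)/def2-TZVP by 0.3 kcal/mol; this step is one of the 87 steps counted.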